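The methoxy member: `CO[C:8]1=[CH:6][C@@H:10]2[C:2](=O)[O:9][C@H:1]1[C:7](C)=[C:4]2SC>>CO[c:8]1[cH:6][cH:10][c:4](SC)[c:7](C)[cH:1]1.O=[C:2]=[O:9]`

The methyl member: `CS[C:4]1=[C:7](C)[C@@H:1]2[C:8](C)=[CH:6][C@H:10]1[C:2](=O)[O:9]2>>CS[c:4]1[cH:10][cH:6][c:8](C)[cH:1][c:7]1C.O=[C:2]=[O:9]`

The two reactions drawn here belong to one class: read from left to right, each is a retro-Diels-Alder loss of carbon dioxide from the bicyclic adduct of a 2-pyrone and an alkyne.

Same in both: the skeleton, the atom labels and the bonds that break. Each reactant is bicyclic, a six-membered carbon ring spanned by a lactone bridge. Going round, that ring reads C1, C8, C6, C10, C4, C7, with double bonds at C6-C8 and C4-C7. C4 carries a methylthio group and C7 a methyl group in both members. The bridge has two ring atoms: C2, the carbonyl carbon, is bonded to C10, and O9 is bonded to C2 and C1. Two bonds break, C10-C2 and C1-O9, and no new bond forms between separate atoms. O9-C2 rises to a double bond, and C2 leaves with O9 and its carbonyl oxygen as carbon dioxide. The carbon ring stays behind as a benzene ring.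

The one changed group is on C8: a methoxy group in the methoxy member, a methyl group in the methyl member. C8 belongs to neither breaking bond. It sits next to C1, which loses O9, and two bonds from C10 by way of C6. In the benzene product, the group on C8 stands opposite the methylthio group on C4.

The energies at both levels rest on the geometries optimised at B3LYP-D3(BJ)/def2-SVP; electronic energy and the gas phase apply to every barrier here; no lower barrier is named where the two lie within 1.0 kcal/mol; the zero of both barriers is the reactant at its lowest located minimum.

For the methoxy member the barrier at B3LYP-D3(BJ)/def2-SVP is 15.1 kcal/mol, for the methyl member it is 13.9 kcal/mol: the two lie 1.2 kcal/mol apart, and the methyl member has the lower barrier.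

At ωB97M-V/def2-TZVP, the methoxy member has a barrier of 20.3 kcal/mol and the methyl member one of 18.8 kcal/mol: the two lie 1.5 kcal/mol apart, and the methyl member has the lower barrier.

Set against B3LYP-D3(BJ)/def2-SVP, ωB97M-V/def2-TZVP moves the methoxy member's barrier by +5.2 kcal/mol and the methyl member's by +4.9 kcal/mol; the methyl member's barrier less the methoxy member's makes a gap of -1.2 kcal/mol before the change and of -1.5 kcal/mol after, a move of 0.3 kcal/mol.

Over 329 counted pairs, made of 247 reactions of this class, the sizes of the moves have these medians: 4.9 kcal/mol for a barrier, 0.2 kcal/mol for a gap; for eight of ten gaps the move is 0.4 kcal/mol or less; 129 of the pairs have a gap that is called at B3LYP-D3(BJ)/def2-SVP: at ωB97M-V/def2-TZVP the order is kept in 118 of these, turned round in none and too close to call in 11; the class's count takes in this pair too.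

Should a further pair of this class come up, carry the gap over from B3LYP-D3(BJ)/def2-SVP to ωB97M-V/def2-TZVP unchanged and allow 0.4 kcal/mol, which covers eight cases of ten; a barrier by itself moves by 4.9 kcal/mol in the median, at least twice as far as a gap (0.2 kcal/mol); the 0.4 kcal/mol comes from the spread of the gaps' moves and says nothing of the error of either level.

With 0.3 kcal/mol, the move of this pair's gap lies within the allowance of 0.4 kcal/mol; and the order stands: the lower barrier is the methyl member's at B3LYP-D3(BJ)/def2-SVP and at ωB97M-V/def2-TZVP.

How often such an estimate holds was counted on some computed cases of the class; for further cases it may hold less often.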